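`CCC[C:6](=[CH2:9])[N-:7][N+:8]#[C:4]C`

A methyl group sits on C4 and a propyl chain on C6, next to the methylene end C9, in the step `CCC[C:6](=[CH2:9])[N-:7][N+:8]#[C:4]C>>CCC[C:6]1=[N:7][N:8]=[C:4](C)[CH2:9]1`. The step drawn here, read from left to right, is a 1,5-electrocyclisation of an N-vinyl nitrile imine. The reactant `[CH2:9]=[C:6](CCC)[N-:7][N+:8]#[C:4]C` is an open chain with a formal charge on each nitrogen: N7 is negative and N8 is positive. Along that chain, C9 is double-bonded to C6, C6 is singly bonded to N7, N7 is singly bonded to N8, and N8 is triple-bonded to C4. Neither nitrogen carries a group of its own. The product `CCC[C:6]1=[N:7][N:8]=[C:4](C)[CH2:9]1` is a neutral five-membered ring with three carbons and two adjacent nitrogens. The new bond is C4-C9, and it closes the ring. No bond is gone as drawn. C6-C9 drops to a single bond, and N7-C6 rises to a double bond. C4-N8, triple in the reactant, is double in the product. The two levels differ in how the energy is computed, not in the structures: the geometries are those of B3LYP-D3(BJ)/def2-SVP; a reaction energy is the difference between the reactant and the product, each at its lowest located minimum; electronic energies in the gas phase are used throughout. For this step the calculation gives a reaction energy of -39.5 kcal/mol at B3LYP-D3(BJ)/def2-SVP and of -50.6 kcal/mol at ωB97M-V/def2-TZVP; the shift is -11.1 kcal/mol. Over 133 counted steps of this class, the shift has a median of -11.2 kcal/mol, eight of ten from -12.4 kcal/mol to -10.3 kcal/mol; this step, one of those counted, lies inside that span. With a further step of this class in hand, take 11.2 kcal/mol off the value at B3LYP-D3(BJ)/def2-SVP, and the result estimates that step's reaction energy at ωB97M-V/def2-TZVP, usually to within 1.2 kcal/mol, that span's farthest reach from its median; such a margin covers the move from one level to the other and says nothing of the error left at the second. For this step the rule yields -39.5 kcal/mol less 11.2 kcal/mol, that is -50.7 kcal/mol; at ωB97M-V/def2-TZVP the calculation gives -50.6 kcal/mol, a gap of 0.1 kcal/mol, inside the margin.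

How often such an estimate holds was counted on some computed cases of the class; for further cases it may hold less often.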